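`CC(C)/[CH:4]=[S+:2]/[O-:9].CC(=O)OC[C:6]#[C:7]C`

Five atoms make up the ring in which the bonds change: C4, S2 and O9 from one molecule, C6 and C7 from the other. The whole reaction as drawn is `CC(C)/[CH:4]=[S+:2]/[O-:9].CC(=O)OC[C:6]#[C:7]C>>CC(=O)OC[C:6]1=[C:7](C)[O:9][S:2][C@@H:4]1C(C)C`.

The molecule that brings C4, S2 and O9 is a sulfine, `CC(C)/[CH:4]=[S+:2]/[O-:9]`. C4 is a carbon with one hydrogen and one isopropyl group, and a double bond joins it to S2. S2 in turn carries O9, and the drawing puts a formal positive charge on S2 and a formal negative charge on O9. The isopropyl group stands trans to O9 across that double bond.

The other molecule, `CC(=O)OC[C:6]#[C:7]C`, is the acetate ester of a butynyl alcohol. Its triple bond runs between C6 and C7. C7 carries a methyl group. C6 carries a methylene group, and that methylene is tied to the oxygen of the acetate, which puts the ester one carbon away from the triple bond.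

The two ends of the sulfine meet the two ends of the triple bond. C4-C6 forms between the carbon with the isopropyl group and the carbon with the acetate arm, and O9-C7 forms between the oxygen and the carbon with the methyl group. In the same step C4-S2 drops to a single bond, and C6-C7 goes from triple to double.

The product is `CC(=O)OC[C:6]1=[C:7](C)[O:9][S:2][C@@H:4]1C(C)C`, a neutral five-membered ring in which oxygen and sulfur are neighbours. Going round it, the atoms are S2, C4, C6, C7, O9, and back to S2. C4 is now a saturated ring carbon and a stereocentre, with its hydrogen and its isopropyl group still on it. C6 and C7 make up the ring's double bond. C6 keeps the methylene and the acetate, both outside the ring, and C7 keeps its methyl group and now also holds O9.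

For this reaction's class there is a card, counted over 39 reactions that we computed ourselves; as drawn, each is a 1,3-dipolar cycloaddition of a sulfine (a thiocarbonyl oxide) to an alkyne, and each has a path that joins its two ends; all of them pair a thiocarbonyl S-oxide with an internal alkyne, and vary in the group trans to the oxygen on the thiocarbonyl S-oxide's hydrogen-bearing carbon and in the group on the triple bond across from the methyl group; the card was counted without this reaction, of which the same holds. The level is ωB97M-V/def2-TZVP//B3LYP-D3(BJ)/def2-SVP in the gas phase, the energies are electronic, and a barrier counts from the separated molecules. The card's barriers have a median of 21.2 kcal/mol, which is the card's estimate for this reaction; eight of ten lie between 17.9 kcal/mol and 24.1 kcal/mol. As an estimate for a member left out, the median of the others has a mean absolute error of 2.0 kcal/mol; for 49% of the members it lies within two kcal/mol. This reaction's barrier from the calculation itself is 20.7 kcal/mol. This barrier lies inside the span in which eight of ten of the card's barriers lie. The estimate is 0.5 kcal/mol too high; this miss is smaller than the card's mean error, 2.0 kcal/mol. At the saddle point, for C4-C6 eight of ten of the card's reactions have 2.16 Å to 2.31 Å; their median, the estimate, is 2.28 Å, and the calculation gives 2.25 Å, 0.03 Å from it; for O9-C7 eight of ten of the card's reactions have 2.09 Å to 2.28 Å; their median, the estimate, is 2.20 Å, and the calculation gives 2.18 Å, 0.02 Å from it. C4-C6 is the longer of the two forming bonds in the card's estimate and in the calculation alike. The saddle point is early, judged by how far the bond changes have come.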